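Notes on one triene and two hydrogen shifts. The starting structure, with labels: `CO[C:11](/[CH:7]=[CH:3]\[CH:4]=[CH:9]/[CH3:2])=[CH:10]\OC`. Reading along the chain: C2 is a methyl carbon at one terminus, bonded to C9. C9 and C4 share a double bond, C4 is singly bonded to C3, C3 and C7 share a double bond, C7 is singly bonded to C11, and C11 and C10 share the third double bond. C11 and C10 each carry a methoxy group. C7 carries none, but it sits right next to C11. The hydrogen that moves is H2, one of the three on C2.

The fork: H2 leaves C2 in both paths, and the difference is where it lands, on C10, the chain's other terminus, or on C7, inside the chain.

The one-seven hydrogen shift, as drawn: `CO[C:11](/[CH:7]=[CH:3]\[CH:4]=[CH:9]/[CH3:2])=[CH:10]\OC>>CO/[C:11](=[CH:7]/[CH:3]=[CH:4]\[CH:9]=[CH2:2])[CH2:10]OC`. H2-C10 forms and H2-C2 breaks. C2-C9, C4-C3 and C7-C11 each rise to a double bond, while C9-C4, C3-C7 and C11-C10 drop to a single bond. In this product C10 has two hydrogens and its methoxy group, and the three double bonds alternate with single bonds from C2 through to C11.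

The one-five hydrogen shift, as drawn: `CO/C=C(OC)/[CH:7]=[CH:3]\[CH:4]=[CH:9]/[CH3:2]>>CO/C=C(\OC)[CH2:7]/[CH:3]=[CH:4]\[CH:9]=[CH2:2]`. H2-C7 forms and H2-C2 breaks. C2-C9 and C4-C3 rise to a double bond, while C9-C4 and C3-C7 drop to a single bond. The double bond between the two methoxy-bearing carbons stays as drawn. This product also has three double bonds, but C7 now has two hydrogens and stands between that double bond and the other two.

Open questions. How far has each new carbon-hydrogen bond come at its transition state? How high is each barrier from the shared starting structure? What differs between the two transition states?

A convention for the bond talk: bond orders are Wiberg bond orders in the IAO basis and charges are IAO charges, at B3LYP-D3(BJ)/def2-SVP. Now the new bond of each path in turn. On the way to C10, H2-C10 has covered 48% of the way to its product bond order at the transition state of the one-seven hydrogen shift to EZ-triene path. On the way to C7, H2-C7 has covered 48% of the way to its product bond order at the transition state of the one-five hydrogen shift to ZZ-triene path.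

Next, the heights, with one shared zero for the two paths. Barriers are counted from the reactant at its lowest located minimum; unless something else is named they are given in electronic energy, in the gas phase, at ωB97M-V/def2-TZVP//B3LYP-D3(BJ)/def2-SVP. For this pair, going from the one-seven hydrogen shift to EZ-triene path to the one-five hydrogen shift to ZZ-triene path raises the barrier in electronic energy above the reactant at its lowest located minimum at ωB97M-V/def2-TZVP//B3LYP-D3(BJ)/def2-SVP in the gas phase by 10.4 kcal/mol, from 29.6 kcal/mol to 40.0 kcal/mol. The one-seven hydrogen shift to EZ-triene path is favoured over the one-five hydrogen shift to ZZ-triene path, of the paths computed.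

What sets the two transition states apart? Start with their position along the path: the transition state is central in both paths. Inside the one-five shift, looking at the two bonds to H2, at the transition state of the one-five hydrogen shift to ZZ-triene path, H2-C2 and H2-C7 are about equally far along. On the side that H2 leaves, the two paths are about the same in the share of its change in bond order that H2-C2 has made, the charge on H2 and the charge on C2, all at the transition state.

The next place to look is the carbon taking H2. C10 bears a methoxy group as drawn, and C7 bears none. The calculation has a charge of -0.01 e on C10 at the transition state of the one-seven hydrogen shift to EZ-triene path, beside a charge of -0.21 e on C7 at the transition state of the one-five hydrogen shift to ZZ-triene path.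

And the two products, measured against the shared starting structure? Here the reaction energy in electronic energy between the separate, relaxed molecules of the two sides at ωB97M-V/def2-TZVP//B3LYP-D3(BJ)/def2-SVP in the gas phase on the one-five hydrogen shift to ZZ-triene path, 2.8 kcal/mol, is higher than that on the one-seven hydrogen shift to EZ-triene path, -1.9 kcal/mol.

For later reference, one more look at the pair of barriers, this time with the method used for the geometries. In the calculation, the barrier in electronic energy above the reactant at its lowest located minimum at B3LYP-D3(BJ)/def2-SVP in the gas phase on the one-seven hydrogen shift to EZ-triene path, 24.3 kcal/mol, is lower than that on the one-five hydrogen shift to ZZ-triene path, 39.6 kcal/mol.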